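Start with the groups on the reacting atoms, which you can read straight from the drawing: `C=C/[CH:3]=[C:9](c1ccccc1F)\[CH:5]=[CH:8]/[CH3:7]>>C=C[CH2:3]/[C:9](c1ccccc1F)=[CH:5]\[CH:8]=[CH2:7]`. As drawn, from left to right, this step is a [1,5]-sigmatropic hydrogen shift.

What sits at the two ends of the reacting stretch? C7 is a methyl carbon: it bears H7 and two further hydrogens, and its one carbon neighbour is C8. At the other end, C3 bears one hydrogen and a vinyl group. Between these two ends runs the chain through C9, C5 and C8, and you will find C9-C3 and C8-C5 drawn as double bonds. And the ring? C9 bears a phenyl ring, with fluorine on the ring carbon next to the one bonded to C9. C5 and C8 each carry one hydrogen. The reactant is therefore an open-chain triene, with the vinyl double bond, C9-C3 and C8-C5 alternating with single bonds, and a methyl group at its far end.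

Which bonds change? The H7-C7 bond breaks and the H7-C3 bond forms, so one bond breaks and one forms. In the same step, C9-C3 drops to a single bond, C5-C9 rises to a double bond, C8-C5 drops to a single bond and C7-C8 rises to a double bond. The vinyl group and the fluorophenyl ring have no bond on that list.

What is new in the product, `[CH2:7]=[CH:8]/[CH:5]=[C:9](\[CH2:3]C=C)c1ccccc1F`? C3 now bears two hydrogens, the former H7 among them, and C7 is a terminal methylene carbon. The new double bonds C5-C9 and C7-C8 are linked through C8-C5.

Counted from the reactant at its lowest located minimum: electronic energies, gas phase, geometries from B3LYP-D3(BJ)/def2-SVP throughout. At B3LYP-D3(BJ)/def2-SVP this step's barrier is 37.7 kcal/mol, at ωB97M-V/def2-TZVP 40.7 kcal/mol: a move by +3.0 kcal/mol. Eight of ten of the 502 steps of its class computed alike show a move between +0.8 kcal/mol and +4.5 kcal/mol, with a median of +3.3 kcal/mol: this step lies inside that span. What to allow for on a next step of this class computed alike: 2.5 kcal/mol around the barrier at B3LYP-D3(BJ)/def2-SVP with the class's median added, as in eight of ten or more of these steps. For this step the sum is 41.0 kcal/mol and the barrier at ωB97M-V/def2-TZVP 40.7 kcal/mol: 0.3 kcal/mol apart, within the allowance.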